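`C=[C:6]([O:4]C)/[C:2](O)=[CH:3]\C`

The bonds to be made and broken, C3-O4 and C6-O4, stand in `C=[C:6]([O:4]C)/[C:2](O)=[CH:3]\C>>C=[C:6]=[C:2](O)[CH:3](C)[O:4]C`. This step is classed by the bonds that change in it: a carbon-oxygen bond forms, a carbon-oxygen bond breaks, a carbon-carbon single bond becomes a double bond and a carbon-carbon double bond becomes a single bond; the other members are steps that start from one molecule, taken from two public data sets and computed anew, that share this pattern. The class takes in which changing bonds share an atom and leaves out all else in a structure; in size the members go up to 10 non-hydrogen atoms.

What is the reactant? It is an open-chain diene that runs from a methylene end through C6 and C2 to C3, where a methyl group ends the chain. Double bonds join the methylene carbon to C6 and C2 to C3, and the single bond C2-C6 lies between them. C6 carries the methoxy group, attached through O4. C2 carries a hydroxyl group, and C3 bears one hydrogen beside its methyl group.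

Which group changes place? The methoxy group passes from C6 to C3: C6-O4 breaks and C3-O4 forms. C2-C3 drops to a single bond, and C2-C6 rises to a double bond.

Which atoms take part at the saddle point? There C2, C3, O4 and C6 form a ring of four atoms.

What is new in the product? It is an allene with C6 at its centre, double-bonded to both the methylene carbon and C2. C3 is now a saturated carbon bearing the methoxy group, a methyl group and one hydrogen.

Geometries from B3LYP-D3(BJ)/def2-SVP; on them electronic energies in the gas phase, barriers from the minimum at the reactant end of the path.

From B3LYP-D3(BJ)/def2-SVP to ωB97M-V/def2-TZVP this step's barrier goes from 85.0 kcal/mol to 85.9 kcal/mol: by +0.9 kcal/mol. The 302 steps of its class computed alike show +0.7 kcal/mol in the median for that change, eight of ten between -1.5 kcal/mol and +4.4 kcal/mol: this step lies inside that span. A median move of +0.7 kcal/mol is less than the scatter around it: the allowance counts for more than the median; take the barrier at B3LYP-D3(BJ)/def2-SVP of a next step computed alike and add the median of its class; the barrier at ωB97M-V/def2-TZVP should lie within 3.7 kcal/mol of that: it held in eight of ten or more of these steps. If nothing is added, this step's barrier at B3LYP-D3(BJ)/def2-SVP is 0.9 kcal/mol off the one at ωB97M-V/def2-TZVP; adding the median gives 85.7 kcal/mol and leaves 0.2 kcal/mol: within the allowance. This step is itself among the 302 steps counted.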